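The forecaster could see the drawn structures and which bonds change, and it could see no number of any kind. The step runs `CN(C)C(=O)[C@]1(C)C[C@H:3]2[C:6](=O)[O:5][C@@H:7]1[CH:2]=[CH:1]2>>O=[C:6]=[O:5].CN(C)C(=O)[C@]1(C)C[CH:3]=[CH:1][CH:2]=[CH:7]1`. The step drawn here, read from left to right, is a retro-Diels-Alder loss of carbon dioxide from the bicyclic adduct of a 2-pyrone and an alkene.

What can be read off the drawing? In `CN(C)C(=O)[C@]1(C)C[C@@H:3]2[CH:1]=[CH:2][C@H:7]1[O:5][C:6]2=O` a six-membered carbocycle is spanned by a bridge of two atoms, C6 and O5, which links C3 to C7. C6 also bears a carbonyl oxygen. C7 is joined to the quaternary carbon that bears a methyl group and the dimethylamide group. C1 and C2 carry the ring double bond. Two bonds break, C3-C6 and C7-O5. C1-C2 drops to a single bond, and C3-C1, C2-C7 and O5-C6 each rise to a double bond. The ring leaves as the cyclohexadiene `CN(C)C(=O)[C@@]1(C)C=CC=CC1`, and the bridge leaves as `O=C=O`. The drawing cannot say how high the step is, how stretched the two bonds are at the transition state, or what kind of transition state this is.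

The forecaster reasoned that the two bonds would break in one concerted but unsynchronised event. It expected the carbon-carbon bond C3-C6 to be the harder one to stretch. The forecaster argued that a heterolytic lean at C7-O5 would be costly. It expected that bond to lag slightly, with C3-C6 the further stretched of the two at the transition state. The forecaster judged that forming a very stable small molecule and a conjugated diene should give a large driving force. It thought the entropy of the departing fragment would trim the free-energy cost. The forecaster pictured both bonds stretched beyond bonding distance with the diene partly formed, so it concluded that the transition state would be central.

Each of those claims needs a number, and the height of the step comes first. How high is it? What follows is free energy (harmonic, 1 atm) at ωB97M-V/def2-TZVP on geometries from B3LYP-D3(BJ)/def2-SVP in the gas phase wherever nothing else is named, with each barrier counted from the reactant at its lowest located minimum. The calculation gives a barrier of 39.7 kcal/mol in free energy (harmonic, 1 atm) above the reactant at its lowest located minimum at ωB97M-V/def2-TZVP//B3LYP-D3(BJ)/def2-SVP in the gas phase. The blind forecast of 29.0 kcal/mol for the barrier in free energy (harmonic, 1 atm) above the reactant at its lowest located minimum at ωB97M-V/def2-TZVP//B3LYP-D3(BJ)/def2-SVP in the gas phase came out 10.7 kcal/mol too low.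

Where do the two sides of the step stand against each other? The computed figure is a -15.9 kcal/mol reaction energy in free energy (harmonic, 1 atm) between the separate, relaxed molecules of the two sides at ωB97M-V/def2-TZVP//B3LYP-D3(BJ)/def2-SVP in the gas phase.

The lengths have to be checked one bond at a time. For the carbon-carbon bond, the optimised structures have a C3-C6 distance of 1.52 Å at the reactant end of the path and a C3-C6 distance of 1.78 Å at the transition state. The forecast of 2.25 Å for C3-C6 came out 0.47 Å too long. The carbon-oxygen bond has a C7-O5 distance of 1.45 Å at the reactant end of the path and a C7-O5 distance of 2.20 Å at the transition state. The forecast of 2.05 Å for C7-O5 came out 0.15 Å too short, which counts as a hit.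

A length says nothing yet about the motion across the saddle point, so what is that motion made of? The saddle point has a single imaginary frequency of 492i cm-1. Of the stretching of the two breaking bonds in the imaginary mode, C3-C6 makes up 68%.

How much bonding is left, and how much has appeared elsewhere? Bond orders are Wiberg bond orders in the IAO basis and charges are IAO charges, at B3LYP-D3(BJ)/def2-SVP. The bond order of C7-O5 at the transition state, 0.26, is smaller than that of C3-C6, 0.59. Within the ring, the transition state has a C3-C1 bond order of 1.27 at the transition state, a C2-C7 bond order of 1.44 and a C1-C2 bond order of 1.45. The departing bridge has an O5-C6 bond order of 1.50.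

What do the bridge atoms carry? O5 has -0.35 e on O5 at the reactant end of the path and -0.45 e on O5 at the transition state. C6 has 0.51 e on C6 at the reactant end of the path and 0.53 e on C6 at the transition state.

How far have the two breaking bonds come? C3-C6 has covered 37% of the way to its product bond order, and C7-O5 has covered 72% of the way to its product bond order. C7-O5 is further along than C3-C6 at the transition state. The forecast that C7-O5 would lag, with C3-C6 the further stretched, does not hold. Along the path C7-O5 changes before C3-C6, and the path runs in one stage. Across both bonds, the two breaking bonds have made 54% of their change in bond order on average at the transition state. The blind forecast that the transition state would be central holds: this is a central transition state.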